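`C=CC[N+:8](=[CH2:9])[O-:7].C/[CH:1]=[CH:3]/C=O>>C=CC[N:8]1[CH2:9][C@@H:1](C)[C@H:3](C=O)[O:7]1`

`C1CC1[N+:8](=[CH2:9])[O-:7].C/[CH:1]=[CH:3]/C=O>>C[C@H:1]1[CH2:9][N:8](C2CC2)[O:7][C@@H:3]1C=O`

The two reactions shown share their class: either one, taken from left to right as drawn, is a 1,3-dipolar cycloaddition of a nitrone to an alkene.

The allyl member and the cyclopropyl member use the same alkene, with a methyl group on C1 and a formyl group on C3 of its double bond C1-C3, and the same nitrone core, with O7 and the methylene end C9 both bonded to N8. The left-hand side of each reaction has two separate molecules: that alkene and a nitrone with a positive charge on N8 and a negative charge on O7. The right-hand side has one neutral molecule built around a ring of five atoms: N8, C9, C1, C3 and O7. The bond changes are identical in the two reactions. C9-C1 and O7-C3 are new bonds. C9-N8 drops to a single bond, and C1-C3 drops to a single bond. The two charges are gone. The one group that is changed is the group on N8: allyl in the allyl member, cyclopropyl in the cyclopropyl member. On the left-hand side and on the right-hand side alike, it stands directly on N8, an atom whose bonds change.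

Right-hand side less left-hand side, taken between the separate, relaxed molecules of the two sides: that is either member's reaction energy; the four numbers rest on the structures optimised in the gas phase; lower means further towards the negative; at 1.0 kcal/mol or less apart, two reaction energies are too close to call; the level B3LYP-D3(BJ)/def2-SVP and electronic energy are common to the four reaction energies.

The reaction energies in the gas phase are -27.4 kcal/mol (the allyl member) and -25.5 kcal/mol (the cyclopropyl member): the allyl member is lower in reaction energy by 1.9 kcal/mol.

The allyl member's reaction energy in a conductor-like polarizable continuum model of acetonitrile amounts to -21.5 kcal/mol, the cyclopropyl member's to -21.2 kcal/mol; neither is named as the lower, since 0.3 kcal/mol is too close to call.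

The difference, the cyclopropyl member's reaction energy less the allyl member's, is itself a reaction energy: that of a formal exchange, the cyclopropyl member's reaction run forwards and the allyl member's run backwards.

On going from the gas phase to the conductor-like model of acetonitrile the reaction energy of the allyl member shifts by +5.9 kcal/mol, the one of the cyclopropyl member by +4.3 kcal/mol; with its sign, the difference is +1.9 kcal/mol before and +0.3 kcal/mol after the change, 1.6 kcal/mol apart.

For 286 pairs from 353 reactions of the class, a reaction energy shifts by 3.9 kcal/mol in the median, a difference by 0.7 kcal/mol (sizes only); eight in ten differences change by 1.4 kcal/mol at most; of 195 pairs with a lower member in the gas phase, that member is still the lower in the conductor-like model of acetonitrile in 161, the other one in none, and the call is too close in 34; that count includes this pair.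

Given a further pair from this class, carry the difference in the gas phase over unchanged; eight times out of ten the difference in the conductor-like model of acetonitrile lies within 1.4 kcal/mol of that; of the 195 ranked pairs the ranking survives in 161; the 0.7 kcal/mol of a difference compares with 3.9 kcal/mol for a reaction energy on its own: at least double; agreement between the two settings is counted; the accuracy of the continuum model is a separate matter.

Carried over unchanged, this pair's difference would be off by 1.6 kcal/mol, outside the 1.4 kcal/mol allowed; the ranking that can be given in the gas phase, with the allyl member lower, is too close to call in the conductor-like model of acetonitrile.

How often such an estimate holds was counted on some computed cases of the class; for further cases it may hold less often.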